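Note to self, groups on and next to the reacting atoms, as drawn in `C=[C:4]1[O:5][C:3](=O)[C@:7]1(C)CC#N>>C=[C:4]=[O:5].C[C:7](CC#N)=[C:3]=O`: a methylene end on C4, a carbonyl oxygen on C3, a methyl and a cyanomethyl group on C7, and nothing beyond its two ring bonds on O5. The step drawn here, read from left to right, is a [2+2] cycloreversion of a 4-alkylidene beta-lactone to two ketenes. The reactant is one molecule with a four-membered ring; going around it, the ring atoms are C4, O5, C3, C7. C3 carries its carbonyl oxygen outside the ring, and O5 is the ring oxygen of the lactone. C4 is the alkylidene carbon: double-bonded to the methylene end, single-bonded to O5 and C7. C7 is the stereocentre and is quaternary, bonded to C3, C4, the methyl carbon and the methylene carbon of the cyanomethyl group. The cyano group stands one carbon away from C7, and its triple bond is drawn alike on both sides of the arrow. No ring atom bears a hydrogen. Two ring bonds break, C7-C4 and C3-O5, and these two share no atom. C7-C3 rises to a double bond. O5-C4 rises to a double bond. The double bond to the methylene end and the double bond to the carbonyl oxygen are drawn on both sides of the arrow. What is new on the right: two separate molecules, no ring, and two cumulated carbon chains. C4 now bears the methylene end and O5 in a ketene with only hydrogens on its end carbon, while C3 bears its oxygen and C7 in a ketene whose end carbon C7 holds the methyl and cyanomethyl groups and is a stereocentre no longer. Counted from the reactant at its lowest located minimum; in this class one molecule passes through the saddle point; all at B3LYP-D3(BJ)/def2-SVP, geometries and harmonic frequencies too, as an ideal gas at 298.15 K and 1 atm. A Gibbs free energy of activation adds to the electronic barrier the changes in zero-point energy, thermal enthalpy and, times minus the temperature, entropy. In electronic energy 48.6 kcal/mol, in free energy 45.5 kcal/mol: this reaction's correction comes to -3.1 kcal/mol. By itself the entropy term is -0.6 kcal/mol: on one molecule's way to the saddle point, translation and nearly all rotation stay as they were. 55 reactions counted for the class: a median correction of -3.2 kcal/mol, four in five between -3.7 kcal/mol and -2.8 kcal/mol; here it lies inside that range. A margin of 0.5 kcal/mol around the electronic barrier less 3.2 kcal/mol took in at least four in five of these reactions: keep it for a further reaction. For this reaction the median correction gives 45.4 kcal/mol, the computed barrier 45.5 kcal/mol: a gap of 0.1 kcal/mol, inside the margin.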